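Read from `COc1ccc([N:5]=[N+:4]=[N-:3])cc1.C[C:6]#[CH:9]>>COc1ccc(-[n:5]2[n:4][n:3][cH:9][c:6]2C)cc1`, N5 of the azide carries an aryl ring with a methoxy group in the para position, C6 of propyne carries a methyl group, and C9 carries a hydrogen. The step drawn here, read from left to right, is a 1,3-dipolar cycloaddition of an azide to an alkyne. The azide is a chain of three nitrogens, N5, N4 and N3, drawn with a formal positive charge on N4 and a formal negative charge on N3. Propyne has its triple bond between C6 and C9. Two bonds form: N5-C6 joins the aryl-bearing nitrogen to the methyl-bearing carbon, and N3-C9 joins the terminal nitrogen to the carbon that bears hydrogen. N5-N4 and N4-N3, each drawn double in the azide, are ring bonds in the product, and C6-C9 is a ring bond there too. The product is a five-membered ring of three nitrogens and two carbons, drawn with no formal charges, in which the aryl group on N5 and the methyl group on C6 stand on neighbouring ring atoms. All barriers rest on electronic energies from B3LYP-D3(BJ)/def2-SVP; the structures are the gas-phase ones throughout, and a solvent model is laid on them in single-point calculations; as its zero a barrier has the separated molecules. For this step a barrier of 16.1 kcal/mol in a conductor-like polarizable continuum model of acetonitrile stands beside one of 15.1 kcal/mol in the SMD (solvation model based on density) continuum model of acetonitrile: the change of model shifts the barrier by -1.0 kcal/mol. Taking the 465 counted steps of the class together, the shifts centre on a median of -1.1 kcal/mol, with eight of ten inside -1.3 kcal/mol to -0.8 kcal/mol; this step belongs to those counted and lies within that span. With a further step of the class in view, the barrier in the conductor-like model of acetonitrile less 1.1 kcal/mol serves as the estimate of the one in the SMD model of acetonitrile; the margin that goes with the estimate is 0.3 kcal/mol, the farthest that the span runs from its median; the margin takes up the spread of the shift: how near a continuum model comes to a real solvent is another matter. With this step's own numbers the rule reads 16.1 kcal/mol less 1.1 kcal/mol, or 15.0 kcal/mol, while the SMD model of acetonitrile gives 15.1 kcal/mol, a distance of 0.1 kcal/mol, inside the margin; with nothing taken off the gap would be 1.0 kcal/mol.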